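What can be read off the drawings before any number is asked for? The diene `F/[CH:4]=[CH:8]/[CH:9]=[CH2:7]` carries a fluorine on C4, at one end of the four-carbon chain, while C7 at the other end is an unsubstituted methylene carbon. Between them stand C8 and C9. The partner `N#C/[CH:5]=[CH:1]/C#N` has a cyano group on each carbon of its double bond, on C5 and on C1, and the two groups stand trans to each other.

Which bonds must change? C7-C5 forms and C4-C1 forms, and a ring of six carbons closes. In the drawn product C7-C9, C8-C4 and C5-C1 each drop to a single bond. C9-C8 rises to a double bond.

Where, then, is the fork? Both paths make the same two bonds between the same atoms. They differ only in the configuration at C4, the carbon that bears the fluorine, relative to the cyano-bearing carbons C1 and C5. Path 2 ends at `N#C[C@@H]1[C@H](F)C=CC[C@H]1C#N` and path 1 ends at `N#C[C@H]1[C@H](C#N)CC=C[C@@H]1F`.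

What would one say from the structures alone? The forecaster reasoned that the bond at the fluorinated end of the diene should be the more developed one at the saddle point. It reasoned that the cyano group on the carbon making this bond would profit most from sitting close to the inner carbons of the diene, and that path 2 would offer this arrangement. The forecaster thought that in path 1 this cyano group and the fluorine would repel each other across the forming bond. The forecaster expected that path 2 would have the lower barrier.

A convention has to be fixed before any energy can be weighed: unless something else is named, an energy here is an electronic energy at ωB97M-V/def2-TZVP on geometries from B3LYP-D3(BJ)/def2-SVP in the gas phase, and a barrier is counted from the separated molecules. On the two barriers, the blind forecast that path 2 would have the lower barrier does not hold: the barrier in electronic energy above the separated molecules at ωB97M-V/def2-TZVP//B3LYP-D3(BJ)/def2-SVP in the gas phase on path 1, 16.4 kcal/mol, and that on path 2, 16.7 kcal/mol, are about the same.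

How wide is the gap? In the calculation the barrier in electronic energy above the separated molecules at ωB97M-V/def2-TZVP//B3LYP-D3(BJ)/def2-SVP in the gas phase of path 2 and that of path 1 lie 0.3 kcal/mol apart, which counts as about the same. Does the geometry's own level tell anything else? There the barrier in electronic energy above the separated molecules at B3LYP-D3(BJ)/def2-SVP in the gas phase on path 1, 10.8 kcal/mol, and that on path 2, 11.1 kcal/mol, are about the same.

What does the product side add? The computed result is that the reaction energy in electronic energy between the separate, relaxed molecules of the two sides at ωB97M-V/def2-TZVP//B3LYP-D3(BJ)/def2-SVP in the gas phase on path 1, -46.8 kcal/mol, and that on path 2, -47.4 kcal/mol, are about the same.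

Now the saddle points themselves, in each of which the reacting atoms form a ring of six atoms. How are the two new bonds placed in path 2? The optimised structure shows that C7-C5 at the transition state of path 2, 2.25 Å, and C4-C1, 2.25 Å, are about the same. And in path 1? There C7-C5 at the transition state of path 1, 2.17 Å, is shorter than C4-C1, 2.33 Å. By these lengths, the forecast that the bond at the fluorinated end would be the more developed one does not hold in either path.

What appears when the same bond is set side by side in the two paths? For the bond at the methylene end, C7-C5 at the transition state of path 2, 2.25 Å, is longer than that bond at the transition state of path 1, 2.17 Å. For the bond at the fluorinated end, C4-C1 at the transition state of path 2, 2.25 Å, is shorter than that bond at the transition state of path 1, 2.33 Å.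

Lengths are one measure; how far has each bond come in bond order? A word on the scheme is needed here: bond orders are Wiberg bond orders in the IAO basis, at B3LYP-D3(BJ)/def2-SVP. By that measure at the transition state of path 2, C7-C5 and C4-C1 are about equally far along. Across the fork, the two paths are about the same in the share of its change in bond order that C7-C5 has made and the share of its change in bond order that C4-C1 has made, all at the transition state. As to where the saddle points stand along the way, the transition state is early in both paths.

What remains to be said about the fork as a whole? On the barriers, path 1 and path 2 lie too close to name a winner.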